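The question is this: for the step `CC[N+:1](=[CH2:9])[O-:4].C/[CH:8]=[CH:6]/[N+](=O)[O-]>>CC[N:1]1[CH2:9][C@H:6]([N+](=O)[O-])[C@@H:8](C)[O:4]1`, how high is the barrier, how long are the forming bonds at the transition state, and where on the path does that transition state stand?

The forecaster reasoned that the nitro group on C6 would withdraw electron density strongly and, mistakenly, that it would make C6 the electrophilic end of the double bond; that end is in fact the far carbon, C8. The step drawn here, read from left to right, is a 1,3-dipolar cycloaddition of a nitrone to an alkene. Partner A is `[CH2:9]=[N+:1]([O-:4])CC`, which bears N1, O4 and C9, and partner B is `C/[CH:8]=[CH:6]/[N+](=O)[O-]`, which bears C6 and C8.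

The drawing fixes the atoms. C6 bears the nitro group, C8 bears the methyl group, and N1 bears the ethyl group. Two bonds form, C9-C6 and O4-C8, so a five-membered ring closes through N1, C9, C6, C8 and O4. C9-N1 and C6-C8, drawn double on the left, each drop to a single bond.

Having mistaken C6 for the electrophilic end, the forecaster expected C9 to attack C6 as a nucleophile (probably the wrong polarity, since a nitrone's nucleophilic end is the oxygen). It reasoned that this would be the main interaction of the step. It expected the electronegative oxygen O4 to pair with C8. The forecaster argued that the methyl group on C8 would resist that approach and would stretch the distance between O4 and C8. From this it expected C9-C6 to be the shorter of the two forming bonds at the saddle point, with O4-C8 clearly longer.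

For the height of the barrier, the forecaster reasoned that joining two molecules would cost translational and rotational entropy. It expected that cost to add to the electronic barrier once free energy was counted. For the place of the saddle point on the path, the forecaster assumed that the step would be exergonic overall. It expected the forming bonds to be far from their final lengths and the ring to be only partly formed; it concluded that the transition state would be early.

Now the answer from the calculation, energies to begin with. The setting, unless another is named: free energy (low modes after Grimme, 1 atm), PBE0-D3(BJ)/def2-TZVP//B3LYP-D3(BJ)/def2-SVP, the gas phase, with a barrier measured from the separated molecules. The transition state computed for this step is the exo one. The step as a whole comes out with a reaction energy of -13.3 kcal/mol at PBE0-D3(BJ)/def2-TZVP//B3LYP-D3(BJ)/def2-SVP in the gas phase, in free energy (low modes after Grimme, 1 atm), between the separate, relaxed molecules of the two sides. How high is the climb on the way there? Level after level on the same structures (the saddle point and the minima on both sides, from B3LYP-D3(BJ)/def2-SVP), the barrier in free energy (low modes after Grimme, 1 atm) above the separated molecules in the gas phase reads 18.2 kcal/mol at B3LYP-D3(BJ)/def2-SVP, 25.5 kcal/mol at B3LYP/6-31G(d), 21.1 kcal/mol at M06-2X/6-311+G(d,p), 16.7 kcal/mol at PBE0-D3(BJ)/def2-SVP and 21.2 kcal/mol at PBE0-D3(BJ)/def2-TZVP. The blind forecast of 24.5 kcal/mol for the barrier in free energy (low modes after Grimme, 1 atm) above the separated molecules at PBE0-D3(BJ)/def2-TZVP//B3LYP-D3(BJ)/def2-SVP in the gas phase proved 3.3 kcal/mol too high.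

The next part of the answer is the structure at the top of that climb. The saddle point has a single imaginary frequency of 370i cm-1, and the path runs in one stage. The motion across it is shared between the new contacts: C9-C6 makes up 63% of the stretching of the two forming bonds in the imaginary mode, and O4-C8 makes up 37% of the stretching of the two forming bonds in the imaginary mode.

Take the carbon end of the ring closure. The optimised structure has C9-C6 measuring 2.27 Å at the transition state. The forecast of 2.20 Å for C9-C6 proved 0.07 Å too short, which counts as a hit.

At the oxygen end, the same structure has O4-C8 measuring 1.93 Å. The forecast of 2.50 Å for O4-C8 proved 0.57 Å too long.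

For scale, the closed ring has C9-C6 measuring 1.54 Å at the product end of the path and O4-C8 measuring 1.45 Å.

Lengths are one measure of the bonding, and electron counts are another. Bond orders are Wiberg bond orders in the IAO basis and charges are IAO charges, at B3LYP-D3(BJ)/def2-SVP. The new contacts carry a C9-C6 bond order of 0.33 at the transition state and an O4-C8 bond order of 0.45. Among the bonds already present in the partners, the same structure has a C9-N1 bond order of 1.44, a C6-C8 bond order of 1.37 and an N1-O4 bond order of 1.17.

The frontier orbitals of the separated molecules come next. Partner A has the HOMO of partner A at -6.0 eV at B3LYP-D3(BJ)/def2-SVP, and partner B has the LUMO of partner B at -2.4 eV at B3LYP-D3(BJ)/def2-SVP. The gap from the HOMO of partner A to the LUMO of partner B at B3LYP-D3(BJ)/def2-SVP, 3.6 eV, is smaller than the gap from the HOMO of partner B to the LUMO of partner A at B3LYP-D3(BJ)/def2-SVP, 7.3 eV. At the saddle point itself, partner A has given up 0.12 e of charge at the transition state, and partner B has taken up 0.12 e of charge at the transition state.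

That leaves the last part of the question: how far along the path does the saddle point stand? Bond by bond, C9-C6 has covered 34% of the way to its product bond order at the transition state, and O4-C8 has covered 47% of the way to its product bond order. The two forming bonds have made 40% of their change in bond order on average. The blind forecast that the transition state would be early does not hold: the saddle point is central.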